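The forecaster had the structures, the bonds that change, the level, the medium and the question. It had no number from the calculation.

The step as drawn: `c1(C(N[c:2]2[cH:7][cH:8]c(cc2Oc2c(ccc(C)c2)C(C)C)Cl)=O)c(O)c(cc(c1)Br)Br.[CH3:6]>>c1c(cc(OC2[C:2](NC(c3cc(cc(Br)c3O)Br)=O)[C@H:7]([CH3:6])[CH:8]=C(C=2)Cl)c(C(C)C)c1)C`

What happens here is an addition of a small carbon radical to a carbon of a six-membered aromatic ring.

Reading the substrate: C7 is a ring carbon bearing hydrogen, bonded to C2 and C8. C2 carries the amide nitrogen. An aryloxy group sits on the other ring neighbour of C2, and chlorine sits on the other ring neighbour of C8. The methyl radical brings C6. One bond forms, C7-C6. In the product C7 bears both its hydrogen and the methyl group, and the unpaired electron is drawn on C2. The ring bonds C7-C2 and C8-C7 each drop to a single bond in the drawn product.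

The forecaster began from the electronic barrier it would expect for a methyl radical adding to plain benzene. It reasoned that the amide nitrogen on C2 should stabilise the new spin directly and lower that barrier slightly. It judged that the chlorine and the aryloxy group would act only through weak inductive effects. The forecaster thought that the methyl radical would be roughly neutral and that the ring would neither help nor hurt much, though it was probably mistaken to call the ring electron-poor, as the amide nitrogen and the aryloxy group are both π donors. The forecaster assumed that C7 would be easy to reach with only hydrogen on it. The forecaster argued that bringing two molecules together at one atmosphere would cost a large entropy penalty, and that new vibrational modes and zero-point changes would partly offset it, but it was mistaken about the zero-point energy, which rises in such an addition and adds to the cost. It concluded that this cost should be added to the electronic barrier. The forecaster pictured an early transition state and concluded that the forming C7-C6 bond would remain long.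

Now the energies. Barriers start from the isolated molecules, as gas-phase free energy (low modes after Grimme, at 298 K and 1 atm). OrbMol v2 (a neural network potential) supplied the structures and energies.

This step carries a reaction energy of -4.2 kcal/mol between the separated, relaxed molecules of both sides. The calculation gives a barrier that comes to 17.6 kcal/mol. The blind guess of 17.5 kcal/mol for the barrier was 0.1 kcal/mol too low. The path started from a single starting conformer.

The ring around C7 comes next. The ring bond to C2 has C7-C2 at 1.39 Å at the path's start, a C7-C2 distance of 1.41 Å in the transition state and a C7-C2 distance of 1.50 Å at the product end. The ring bond to C8 has C8-C7 measuring 1.39 Å at the reactant end of the path, a C8-C7 distance of 1.42 Å at the transition state and a C8-C7 distance of 1.50 Å at the product end of the path.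

Now the new bond. The optimised structures give C7-C6 of length 1.55 Å at the product end of the path. Beside that stands a C7-C6 distance of 2.18 Å in the transition structure. The guess of 2.30 Å for C7-C6 came out 0.12 Å too long. The potential was built to copy ωB97M-V with def2-TZVPD. To match DFT on like steps, the energy of the separated reactants was raised by four tenths of a kcal/mol.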